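`N#C[C:8]#[N+:1][O-:7].O=C[C:5](F)=[CH2:9]>>N#C[C:8]1=[N:1][O:7][CH2:9][C@:5]1(F)C=O`

`Br[C:8]#[N+:1][O-:7].O=C[C:5](F)=[CH2:9]>>O=C[C@:5]1(F)[C:8](Br)=[N:1][O:7][CH2:9]1`

One class holds both reactions shown: taken from left to right as drawn, either one is a 1,3-dipolar cycloaddition of a nitrile oxide to an alkene.

Both reactions share one alkene and one reacting chain of three atoms. In each, the left-hand side holds the alkene `O=C[C:5](F)=[CH2:9]`, whose C5 bears a fluorine atom and a formyl group and whose C9 is a methylene end, beside a nitrile oxide in which C8 is triply bonded to N1, with a positive formal charge on N1 and a negative one on O7. That nitrile oxide is `N#C[C:8]#[N+:1][O-:7]` in the cyano member and `Br[C:8]#[N+:1][O-:7]` in the bromo member. The right-hand side holds one neutral molecule, `N#C[C:8]1=[N:1][O:7][CH2:9][C@:5]1(F)C=O` for the cyano member and `O=C[C@:5]1(F)[C:8](Br)=[N:1][O:7][CH2:9]1` for the bromo member, with a five-membered ring of C8, N1, O7, C9 and C5. Two bonds stand there that the left-hand side lacks: C8-C5 forms, and O7-C9 forms. No pair of bonded atoms comes fully apart. C8-N1, drawn triple on the left-hand side, drops to a double bond; C5-C9 drops to a single bond; the two formal charges are gone. The one group that is changed stands on C8: a cyano group in the cyano member, a bromine atom in the bromo member. On each side it is bonded directly to C8, an atom whose bonds change, and on the right-hand side C8 is the ring atom joined to N1 and C5.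

The same structures, optimised at B3LYP-D3(BJ)/def2-SVP, are used for both kinds of energy, and the harmonic frequencies come from that level; a reaction energy is, for both members, the difference between the separate, relaxed molecules of the two sides, left-hand side subtracted from right-hand side; what is compared throughout is the reaction energy at B3LYP-D3(BJ)/def2-SVP in the gas phase; lower means further towards the negative; at 1.0 kcal/mol or less apart, two reaction energies are too close to call; each free energy is that of ideal gases at 1 atm and 298.15 K; where two molecules become one, the free motion of two is traded for vibration in one, and the entropy so lost puts the reaction energy in free energy above the electronic one.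

The cyano member's reaction energy in electronic energy amounts to -35.4 kcal/mol, the bromo member's to -43.9 kcal/mol, so that the bromo member lies 8.5 kcal/mol lower.

In free energy the reaction energy of the cyano member is -20.8 kcal/mol and that of the bromo member -27.7 kcal/mol: a difference of 6.9 kcal/mol, and the bromo member lies lower.

The difference, the bromo member's reaction energy less the cyano member's, is what a formal exchange would cost or give: the bromo member's reaction forwards together with the cyano member's backwards.

The step from electronic energy to free energy changes the reaction energy of the cyano member by +14.6 kcal/mol and that of the bromo member by +16.2 kcal/mol; that takes the difference from -8.5 kcal/mol to -6.9 kcal/mol: a change of 1.6 kcal/mol.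

In this class, where 865 pairs of 961 reactions are counted, by size, reaction energies shift by 17.2 kcal/mol in the median and differences change by 0.5 kcal/mol; eight in ten differences change by no more than 1.0 kcal/mol; for the 624 pairs that can be ranked in electronic energy, the ranking in free energy is the same in 553, reversed in none and too close to call in 71; that count includes this pair.

Given a further pair from this class, take the difference as it stands in electronic energy and use that value in free energy: eight pairs out of ten stay within 1.0 kcal/mol; of the 624 ranked pairs the ranking survives in 553; single reaction energies are shifted at least twice as much, 17.2 kcal/mol against 0.5 kcal/mol in the median; what is measured is the change of the kind of energy, not the error of the harmonic treatment.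

For this pair the rule is off by 1.6 kcal/mol, a miss outside the 1.0 kcal/mol that covers eight pairs in ten; and the bromo member keeps the lower reaction energy from electronic energy to free energy.

How often such an estimate holds was counted on some computed cases of the class; for further cases it may hold less often.

B3LYP-D3(BJ)/def2-SVP puts the electronic reaction energies too high: on the same geometries ωB97M-V/def2-TZVP gives -46.1 kcal/mol for the cyano member and -52.0 kcal/mol for the bromo member.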